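Which bonds have to be made and broken here? Read them off the labels: `CC(=O)O/[C:1](=[CH:3]\COC[CH:5]=[CH2:4])[CH:7]=[CH2:9]>>CC(=O)O[C:1]1=[CH:7][CH2:9][CH2:4][C@H:5]2COC[C@H:3]21`. Two new bonds form, C3-C5 and C9-C4, and no bond breaks outright. C3-C1, C7-C9 and C5-C4 each drop to a single bond, and C1-C7 rises to a double bond.

What do you find in the product? There is a six-membered ring of C1, C7, C9, C4, C5 and C3, with the acetate group on C1. There is also a five-membered ring that shares C3 and C5 and holds an oxygen. In the reactant, that oxygen stands in a chain of two methylene groups linking C3 to C5.

The step drawn here, read from left to right, is an intramolecular Diels-Alder reaction.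

Where do the structures come from? The saddle point and the minima on both sides were optimised at B3LYP-D3(BJ)/def2-SVP, and the optimised saddle point has a cis ring fusion. Every other level you will meet here is a single point on those structures. You have two questions to carry along. What barrier does each level give, and how far does it stand from the barrier at the level of the geometry?

Start from the level of the geometry. Unless something else is named, an energy here is an electronic energy at B3LYP-D3(BJ)/def2-SVP in the gas phase and a barrier is counted from the reactant at its lowest located minimum. The computed step shows a barrier that comes to 20.3 kcal/mol above the reactant at its lowest located minimum, in electronic energy at B3LYP-D3(BJ)/def2-SVP in the gas phase. It closes with a reaction energy of -37.9 kcal/mol between the reactant and the product, each at its lowest located minimum, in electronic energy at B3LYP-D3(BJ)/def2-SVP in the gas phase.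

Now take B3LYP/6-31G(d). Here the step shows a barrier that comes to 24.8 kcal/mol above the reactant at its lowest located minimum, in electronic energy at B3LYP/6-31G(d)//B3LYP-D3(BJ)/def2-SVP in the gas phase. Its two ends are separated by a reaction energy of -36.6 kcal/mol between the reactant and the product, each at its lowest located minimum, in electronic energy at B3LYP/6-31G(d)//B3LYP-D3(BJ)/def2-SVP in the gas phase. Set against B3LYP-D3(BJ)/def2-SVP, B3LYP/6-31G(d)//B3LYP-D3(BJ)/def2-SVP raises the barrier, counted from the reactant at its lowest located minimum, by 4.5 kcal/mol; both barriers are in electronic energy in the gas phase.

What about M06-2X/def2-TZVP? The calculation returns a barrier that comes to 25.1 kcal/mol above the reactant at its lowest located minimum, in electronic energy at M06-2X/def2-TZVP//B3LYP-D3(BJ)/def2-SVP in the gas phase. For the step as a whole, you read a reaction energy of -38.4 kcal/mol between the reactant and the product, each at its lowest located minimum, in electronic energy at M06-2X/def2-TZVP//B3LYP-D3(BJ)/def2-SVP in the gas phase. Set against B3LYP-D3(BJ)/def2-SVP, M06-2X/def2-TZVP//B3LYP-D3(BJ)/def2-SVP raises the barrier, counted from the reactant at its lowest located minimum, by 4.8 kcal/mol; both barriers are in electronic energy in the gas phase.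

One level remains, ωB97M-V/def2-TZVP. It assigns the step a barrier that comes to 25.8 kcal/mol above the reactant at its lowest located minimum, in electronic energy at ωB97M-V/def2-TZVP//B3LYP-D3(BJ)/def2-SVP in the gas phase. Between the two ends you now have a reaction energy of -41.2 kcal/mol between the reactant and the product, each at its lowest located minimum, in electronic energy at ωB97M-V/def2-TZVP//B3LYP-D3(BJ)/def2-SVP in the gas phase. Set against B3LYP-D3(BJ)/def2-SVP, ωB97M-V/def2-TZVP//B3LYP-D3(BJ)/def2-SVP raises the barrier, counted from the reactant at its lowest located minimum, by 5.5 kcal/mol; both barriers are in electronic energy in the gas phase.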